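`C[C:1]([CH3:10])=[CH:6][C-:4](C)[N+:5]#[C:3]C#N`

Bonds to account for: H10-C3 has to form and H10-C10 has to break, in `C[C:1]([CH3:10])=[CH:6][C-:4](C)[N+:5]#[C:3]C#N>>C[C:1](=[CH2:10])/[CH:6]=[C:4](C)\[N:5]=[CH:3]\C#N`. The step drawn here, read from left to right, is a [1,6] shift of hydrogen from a methyl group, cis to the dipole on the far carbon of the vinyl group, to the nitrile carbon of a C-vinyl nitrile ylide, giving a 2-azatriene. On the left, the open chain carries two formal charges, plus on N5 and minus on C4. C3 bears a cyano group and no hydrogen, and its bond to nitrogen is drawn triple. C4 holds a methyl group. C6 has one hydrogen and a double bond to C1. C1 carries two methyl groups; C10 is the carbon of one of them, with H10 among its three hydrogens. H10 passes from C10 to C3. On the right, C3 bears the cyano group and the former H10, and its bond to nitrogen is drawn double. C10 is a methylene end: C10-C1 rises to a double bond, C1-C6 drops to a single bond, and C6-C4 rises to a double bond. The product is drawn with no formal charges. Barriers are told in electronic energy, at B3LYP-D3(BJ)/def2-SVP; the structures are the gas-phase ones throughout, and a solvent model is laid on them in single-point calculations; each barrier stands above the reactant at its lowest located minimum. This step's barrier stands at 13.2 kcal/mol in the gas phase and at 14.8 kcal/mol in a conductor-like polarizable continuum model of acetonitrile; that makes a shift of +1.6 kcal/mol. In the class as counted, 166 steps, eight of ten shifts lie from +0.8 kcal/mol to +1.5 kcal/mol, around a median of +1.2 kcal/mol; this step is one of the counted; it lies above that span. For a further step that belongs to this class, add 1.2 kcal/mol to the value in the gas phase, and the result estimates that step's barrier in the conductor-like model of acetonitrile; the margin that goes with the estimate is 0.4 kcal/mol, the span's greatest distance from the median; no error of a continuum model is in that margin, only the spread of the shift. Worked through for this step, 13.2 kcal/mol plus 1.2 kcal/mol equals 14.4 kcal/mol; in the conductor-like model of acetonitrile the calculation finds 14.8 kcal/mol; the two lie 0.4 kcal/mol apart, inside the margin; with nothing added the gap would be 1.6 kcal/mol; the margin goes by the span's longer side, so a step past the end that lies nearer the median may still be inside it.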